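A: Two bonds are at stake in `C/[C:6](=[CH:1]/[CH:5]=[N:9]/c1ccoc1)[O:7][SiH:4](C)C>>C[C:6](/[CH:1]=[CH:5]\[N:9](c1ccoc1)[SiH:4](C)C)=[O:7]`: N9-Si4 forms and O7-Si4 breaks.

B: Those are the two ends of a chain. What lies between O7 and N9?

A: Three carbons: C6, C1 and C5, in that sequence. O7 is bonded to C6, which also carries a methyl group and is joined by a double bond to C1. C1 carries one hydrogen and is joined to C5, which carries one hydrogen and is joined by a double bond to N9.

B: And the groups on the two end atoms?

A: The silicon Si4 carries one hydrogen and two methyl groups, and it keeps all three in the product. N9 carries a five-membered furan ring, bonded through a ring carbon one atom removed from the ring oxygen.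

B: So the silicon group leaves one end of a five-atom chain and lands on the other. What has to happen to the bonds in between?

A: C6-O7 rises to a double bond and C1-C6 drops to a single bond. C5-C1 rises to a double bond, and N9-C5 drops to a single bond.

B: Count the double bonds of the chain for me.

A: Two on the left of the arrow, between C1 and C6 and between C5 and N9. Two on the right, between C1 and C5 and between C6 and O7. No bond of the furan ring changes.

B: What kinds of compound are these?

A: The reactant is a silyl enol ether that also holds an imine at C5 and N9. The product is a ketone at C6, and N9 bears three single bonds: to C5, to the furan ring and to Si4. Neither structure bears a formal charge.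

B: And the arrangement about the double bonds?

A: In the reactant, O7 and C5 stand on the same side of the double bond between C1 and C6. In the product, C6 and N9 stand on the same side of the double bond between C1 and C5.

B: How high is the barrier to this shift?

A: Each number in a solvent rests on single points at the gas-phase geometries, in electronic energy at B3LYP-D3(BJ)/def2-SVP, and is set against the gas phase; the barrier is counted from the minimum at the reactant end of the path; up to 0.5 kcal/mol counts as about the same. The calculation finds a barrier of 5.1 kcal/mol in the gas phase for the passage of Si4 from O7 to N9.

B: Acetonitrile lowers the barrier by 0.6 kcal/mol in the conductor-like model and lowers it by 0.5 kcal/mol in SMD: the second counts as about the same as in the gas phase.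

A: Toluene lowers the barrier by 0.3 kcal/mol in the conductor-like model and lowers it by 0.2 kcal/mol in SMD: both count as about the same as in the gas phase.

B: Acetonitrile and toluene leave the barrier about where the other does, 0.3 kcal/mol apart, both in the conductor-like model.

A: The charges are IAO charges.

B: The labelled atoms are the carbons C1, C5 and C6, the oxygen O7, the nitrogen N9 and the silicon Si4; at them N9-Si4 forms, O7-Si4 breaks, C5-C1 and C6-O7 rise to double bonds, and N9-C5 and C1-C6 drop to single bonds.

A: The labelled atoms bear about as much charge, whatever its sign, at the transition state as at the reactant end of the path.

B: Of every 100 steps computed alike whose labelled atoms bear about as much charge, signs aside, at the transition state, acetonitrile in the conductor-like model lowers the barrier in 51, leaves it about the same in 33 and raises it in 16: this step is one of the 51 with the lower barrier; in SMD acetonitrile leaves this step's barrier about the same.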